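`CO[C@@:4]12[CH:9]=[CH:10][C@@H:2]([O:1][C:11]1=O)[C:3](SC)=[CH:5]2`

Let us start with what is on the board. C4 is a bridgehead that carries a methoxy group, and it is bonded to C9, to C5 and to C11, the carbonyl carbon of the lactone. C2, the other bridgehead, carries O1 and a hydrogen, and its neighbour C3 carries a methylthio group. C3 is double-bonded to C5, and C9 is double-bonded to C10. O1 and C11 form a two-atom bridge. The carbon ring of the reactant has six members.

We write the step out in full: `CO[C@@:4]12[CH:9]=[CH:10][C@@H:2]([O:1][C:11]1=O)[C:3](SC)=[CH:5]2>>CO[c:4]1[cH:9][cH:10][cH:2][c:3](SC)[cH:5]1.O=[C:11]=[O:1]`.

As drawn, from left to right, this step is a retro-Diels-Alder loss of carbon dioxide from the bicyclic adduct of a 2-pyrone and an alkyne.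

C4-C11 and C2-O1 break, and the drawn products are a benzene ring and carbon dioxide.

From these structures, the forecaster reasoned that those two products should make the step strongly downhill. It expected the benzene ring to be felt already at the transition state, and it reasoned that this should bring the barrier down. The forecaster thought that a carbon-carbon bond to a carboxyl carbon should be stiffer than the carbon-oxygen bond at C2. It argued that C3 and its sulfur should ease partial positive character at C2. It reasoned that C2-O1 should therefore stretch first, and that C4-C11 should trail it. It expected one stage with a single transition state and no intermediate. The forecaster concluded that so strongly downhill a step should have an early transition state.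

Now to the calculation and its conventions: energies are given in electronic energy at B3LYP-D3(BJ)/def2-SVP in the gas phase, unless something else is named, and a barrier is counted from the minimum at the reactant end of the path. Bond orders are Wiberg bond orders in the IAO basis.

Let us watch C4-C11 and C2-O1 along the path. 25% into the stretch of the path in which the bonds change, the electronic energy at B3LYP-D3(BJ)/def2-SVP in the gas phase stands at 13.2 kcal/mol above the minimum at the reactant end of the path; C4-C11 is 1.73 Å long (bond order 0.68), C2-O1 is 1.78 Å long (0.62).

Where does the transition state lie? The transition state comes at 34% of the stretch of the path in which the bonds change. As for where that places the saddle point, the blind forecast that the transition state would be early holds: judged by how far the bond changes have come, the transition state is early.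

How high is this pass? The calculation gives a barrier in electronic energy above the minimum at the reactant end of the path at ωB97M-V/def2-TZVP//B3LYP-D3(BJ)/def2-SVP in the gas phase that comes to 19.7 kcal/mol. On the path we are following, we have a barrier in electronic energy above the minimum at the reactant end of the path at B3LYP-D3(BJ)/def2-SVP in the gas phase that comes to 14.6 kcal/mol. The blind forecast of 26.0 kcal/mol for the barrier in electronic energy above the minimum at the reactant end of the path at B3LYP-D3(BJ)/def2-SVP in the gas phase was 11.4 kcal/mol too high.

The shape of the profile comes next: the blind forecast that the path would run in one stage holds: the path runs in one stage.

Do the two bonds change together or one after the other? The forecast that C2-O1 would change before C4-C11 along the path has the numbers leaning in its favour: the bond orders put C2-O1 slightly ahead, though the lead is not large enough on every measure for a firm call.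

We look at C4-C11 and C2-O1 once more, beyond the saddle point. 95% into the stretch of the path in which the bonds change, the electronic energy at B3LYP-D3(BJ)/def2-SVP in the gas phase stands at 25.8 kcal/mol below the minimum at the reactant end of the path; C4-C11 is 2.37 Å long (bond order 0.08), C2-O1 is 2.30 Å long (0.03). The point at 95% of that stretch is not the path's end: its energy stands 30.8 kcal/mol above the minimum at the product end of the path. For the step as drawn, the calculation has a reaction energy of -56.6 kcal/mol in electronic energy between the minima at the two ends of the path at B3LYP-D3(BJ)/def2-SVP in the gas phase.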